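`C[c:10]1[n:4][n:11][cH:2][n:8][n:1]1.C[C:5]#[CH:3]`

Note to self, start with what sits on the reacting atoms: C10 in the ring carries a methyl group and C2 a hydrogen; at the alkyne end, C5 carries a methyl group and C3 a hydrogen. The whole step with labels: `C[c:10]1[n:4][n:11][cH:2][n:8][n:1]1.C[C:5]#[CH:3]>>C[C@@:10]12[N:4]=[N:11][C@@H:2]([N:8]=[N:1]1)[CH:3]=[C:5]2C`. The step drawn here, read from left to right, is a Diels-Alder reaction of an azine with an alkyne. On the left stand two molecules. `C[c:10]1[n:4][n:11][cH:2][n:8][n:1]1` is a methyltetrazine, a six-membered ring of four nitrogens and two carbons, the nitrogens in two adjacent pairs. `[CH:3]#[C:5]C` is propyne. On the right stands one molecule, `C[C:5]1=[CH:3][C@H:2]2[N:11]=[N:4][C@:10]1(C)[N:1]=[N:8]2`, a bicyclic compound: C10 and C2 are its bridgeheads, and three two-atom bridges span them, N4-N11, N1-N8 and C5-C3. Two bonds are new, C10-C5 and C2-C3, both single as drawn. The methyl-bearing carbons of the two molecules end up bonded to each other, and the two hydrogen-bearing carbons likewise. No bond is gone outright; the rest of the change is in bond order. In the old ring, C10-N1 drops to a single bond, C10-N4 drops to a single bond, N8-C2 drops to a single bond and N11-C2 drops to a single bond. N1-N8 rises to a double bond and N4-N11 rises to a double bond. C5-C3 drops to a double bond. A reaction energy here is the product side's energy less the reactant side's, taken between the separate, relaxed molecules of the two sides; energies, geometries and harmonic frequencies alike come from B3LYP-D3(BJ)/def2-SVP, gas phase; throughout this class two molecules become one. The electronic reaction energy of this step, -39.1 kcal/mol, becomes -35.1 kcal/mol with zero-point energy: the correction amounts to +4.0 kcal/mol. The correction is a change in zero-point energy, the energy that every vibration keeps even at absolute zero: two molecules end as one, so free motion has turned into further vibrations, and the product side holds more zero-point energy. Across all classes, over 30,156 computed steps in which two molecules become one (none larger than 28 non-hydrogen atoms), the median of the corrections is +4.5 kcal/mol and four in five fall between +3.4 kcal/mol and +5.6 kcal/mol; for a step whose class is not counted, that gives the rule by the count of molecules: electronic reaction energy plus 4.5 kcal/mol, margin 1.1 kcal/mol. That margin comes from the classes counted, most of them cycloadditions, and holds less often outside them. The 182 steps counted for this class have their median correction at +3.5 kcal/mol, and four in five of the corrections lie between +3.0 kcal/mol and +3.9 kcal/mol; this step's own correction lies over that range. To estimate the reaction energy with zero-point energy of a further step of this class, add 3.5 kcal/mol to its electronic reaction energy and allow a margin of 0.5 kcal/mol, and at least four in five of the counted corrections lie that near the median; the margins told here describe the correction's spread, not the reaction energy's accuracy. Worked on this step, the rule by the count of molecules gives -34.6 kcal/mol; the calculation has -35.1 kcal/mol; the two lie 0.5 kcal/mol apart, inside the count's margin of 1.1 kcal/mol. The class's rule, worked likewise: -39.1 kcal/mol plus 3.5 kcal/mol gives -35.6 kcal/mol, and that lies 0.5 kcal/mol from the computed -35.1 kcal/mol, inside the class's margin of 0.5 kcal/mol; the two estimates are equally close; since the class's margin is the longer side of the class's range, a step beyond the end nearer the median can still lie inside that margin.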